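Can you walk me through what happens to the four-membered ring of this molecule when it opens?

Gladly. Let us start at the reactant end of the path, with the reactant as drawn: `O=C(c1cccc(Cl)c1)[N:8]1[CH:2]=[CH:7][CH2:5]1`. The ring in it has four atoms. Read the labels round it: N8 is bonded to C2, C2 to C7 by a double bond, C7 to C5, and C5 back to N8. Outside the ring, N8 carries the acyl group, a carbonyl carbon joined to a benzene ring that bears a chlorine meta to the carbonyl. C5 is the methylene carbon.

Now look at the other side of the arrow: `O=C(c1cccc(Cl)c1)/[N:8]=[CH:2]/[CH:7]=[CH2:5]`. This is an open chain, in which N8 is double-bonded to C2, C2 is single-bonded to C7, and C7 is double-bonded to C5. The acyl group and its chlorine are drawn alike on both sides.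

Compare the two drawings bond by bond. N8-C5 breaks. N8-C2 rises to a double bond, C7-C5 rises to a double bond, and C2-C7 drops to a single bond.

The step drawn here, read from left to right, is a ring opening of N-acyl-2-azetines to N-acyl-1-azadienes. Along the path the bonds change in one stage.

The drawings tell us which atoms are involved, and they leave open what the step costs, where its highest point lies, and how far the bonds have changed there. We will take those in turn as we walk the path. For the numbers, what follows is electronic energy at B3LYP-D3(BJ)/def2-SVP in the gas phase, with each barrier counted from the minimum at the reactant end of the path, wherever nothing else is named. By bond order is meant the Wiberg bond order in the IAO basis.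

Walk out along the path and watch N8-C5. 25% of the way along the stretch of the path in which the bonds change, the electronic energy at B3LYP-D3(BJ)/def2-SVP in the gas phase lies 24.1 kcal/mol above the minimum at the reactant end of the path; N8-C5 measures 1.81 Å (bond order 0.83).

Where does the transition state lie? The transition state comes at 54% of the stretch of the path in which the bonds change.

How high is the barrier? The climb comes to a 34.3 kcal/mol barrier in electronic energy above the minimum at the reactant end of the path at B3LYP-D3(BJ)/def2-SVP in the gas phase, with a 36.0 kcal/mol barrier in electronic energy above the minimum at the reactant end of the path at ωB97M-V/def2-TZVP//B3LYP-D3(BJ)/def2-SVP in the gas phase right beside it.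

How far has the bond change come at that saddle point? Judged by how far the bond change has come at the transition state, 46% (under 40% early, over 60% late), the transition state is central; the per cent of the stretch says where it lies on the way, which is another measure.

And where along the stretch does N8-C5 reach the midpoint of its change? N8-C5 is half changed at 57% of the stretch of the path in which the bonds change.

Now return to N8-C5. 76% of the way along the stretch of the path in which the bonds change, the electronic energy at B3LYP-D3(BJ)/def2-SVP in the gas phase lies 28.4 kcal/mol above the minimum at the reactant end of the path; N8-C5 measures 2.19 Å (bond order 0.29).

At 76% of that stretch the path is not yet at its end: the energy there lies 41.7 kcal/mol above the minimum at the product end of the path. The step as a whole carries a -13.3 kcal/mol reaction energy in electronic energy between the minima at the two ends of the path at B3LYP-D3(BJ)/def2-SVP in the gas phase.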